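`C#CC[C:7](=[O:4])[C:8](C)=O`

The ring in which the bonds change has three atoms at the saddle point, C7, C8 and O4, and the step as drawn is `C#CC[C:7](=[O:4])[C:8](C)=O>>C#CC/[C-:7]=[O+:4]/[C:8](C)=O`. A class here gathers steps in which the same bonds change; in this step a carbon-oxygen bond forms and a carbon-carbon bond breaks; its fellow members are steps that start from one molecule, from two public data sets, recomputed here. For the class it counts which bonds change and which of them share an atom, nothing else in the molecule; no member has more than 9 non-hydrogen atoms. The reactant is an open chain of six carbon atoms with two adjacent carbonyl groups, a methyl group at one end and a terminal alkyne at the other. C7 and C8 are the two carbonyl carbons, joined to each other by a single bond. C7 carries O4 as its carbonyl oxygen and a methylene group, which links it to the alkyne. C8 carries the methyl group and a carbonyl oxygen of its own, an atom without a label. In the reactant O4 and C8 are both attached to C7 and have no bond to each other. The C7-C8 bond breaks and the C8-O4 bond forms, so the acetyl unit made up of C8, its methyl group and its oxygen passes from carbon to oxygen. The product has O4 as a link between C7 and that acetyl unit; O4 bears a formal positive charge and a double bond to C7, and C7, with the methylene group as its only other neighbour, bears a formal negative charge. The two barriers are taken from the minimum at the reactant end of the path; one level serves throughout, B3LYP-D3(BJ)/def2-SVP, for geometries and harmonic frequencies too; free energies are for an ideal gas at 1 atm, 298.15 K; in this class one molecule passes through the saddle point. To reach a free energy of activation the electronic barrier is corrected for zero-point energy, for thermal enthalpy and, through minus the temperature times its change, for entropy. This step's barrier goes from 65.7 kcal/mol in electronic energy to 64.3 kcal/mol in free energy: by -1.4 kcal/mol. In the 44 steps counted for this class the median correction is -2.0 kcal/mol, four in five from -2.9 kcal/mol to -1.0 kcal/mol; this step's correction lies inside that range. With 2.0 kcal/mol taken off, the electronic barrier met the barrier in free energy within 1.0 kcal/mol in at least four of five counted steps; the same serves for a further step of the class. Applied here the rule yields 63.7 kcal/mol, the calculation 64.3 kcal/mol; that leaves 0.6 kcal/mol, which is inside the margin.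

How often such an estimate holds was counted on some computed cases of the class; for further cases it may hold less often.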